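For the step `C[N+:9](=[CH2:2])[CH2-:1].C/[CH:5]=[CH:6]\C1OCCO1>>C[N:9]1[CH2:2][C@@H:5](C)[C@@H:6](C2OCCO2)[CH2:1]1`, how high is the barrier, how long are the two forming bonds at the transition state, and where on the path does that transition state lie?

The forecaster could see the structures and the bonds that change, and it could see no number of the calculation. The step drawn here, read from left to right, is a 1,3-dipolar cycloaddition of an azomethine ylide to an alkene. Partner A is `[CH2:2]=[N+:9]([CH2-:1])C`, which bears C1, C2 and N9, and partner B is `C/[CH:5]=[CH:6]\C1OCCO1`, which bears C5 and C6. C1 and C2 are the two carbon ends of partner A, with N9 between them and a methyl group on N9. Partner B has the double bond C5-C6, with a methyl group on C5 and a ring holding two oxygens on C6. The drawing makes C2-C5 and C1-C6 the two bonds that form. C5-C6 and C2-N9 each drop to a single bond, and the five-membered ring of the product runs through N9, C2, C5, C6 and C1.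

The forecaster reasoned that the filled orbital of partner A would donate into the empty orbital of partner B. It reasoned that the acetal on C6 would withdraw weakly, and it assumed that the methyl group on C5 would donate weakly. The forecaster expected the largest coefficient of the empty orbital on C5, and it expected C2-C5 to be the more advanced of the two new bonds. The forecaster reasoned that the identical ends of partner A and the mild polarization of partner B should keep the two lengths close. The forecaster concluded that the strongly exothermic ring closure should put the transition state early, with long forming bonds. The forecaster judged that the loss of conjugation in partner A and the unactivated double bond of partner B should govern the barrier.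

Now the calculation. The path has a single stage, and its saddle point has a single imaginary frequency of 247i cm-1. This saddle point is the endo one, with the methyl group as the reference group, and its reacting atoms form a ring of five atoms.

How long are the forming bonds there? The optimised structure has C2-C5 measuring 2.51 Å at the transition state. The forecast of 2.22 Å for C2-C5 was 0.29 Å too short. For the other new bond, the same structure has C1-C6 measuring 2.53 Å. The forecast of 2.31 Å for C1-C6 was 0.22 Å too short. Side by side, C2-C5 at the transition state, 2.51 Å, and C1-C6, 2.53 Å, are about the same. The closed ring has C2-C5 measuring 1.56 Å at the product end of the path and C1-C6 measuring 1.56 Å. The motion over the saddle point involves both bonds: C2-C5 makes up 52% of the stretching of the two forming bonds in the imaginary mode, and C1-C6 makes up 48% of the stretching of the two forming bonds in the imaginary mode.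

Bond orders are Wiberg bond orders in the IAO basis and charges are IAO charges, at B3LYP-D3(BJ)/def2-SVP. How far have the bonds come at the saddle point? The two new contacts appear as C2-C5 with a bond order of 0.24 at the transition state and C1-C6 with a bond order of 0.22. The bonds already present in the partners stand at C2-N9 with a bond order of 1.33, C5-C6 with a bond order of 1.66 and N9-C1 with a bond order of 1.36. On the new bonds, C2-C5 has made 21% of its change in bond order, and C1-C6 has made 19% of its change in bond order. The two forming bonds have made 20% of their change in bond order on average. As to the position of the saddle point on the path, the blind forecast that the transition state would be early holds: the saddle point is early. C2-C5 and C1-C6 are about equally far along at the transition state, and along the path C2-C5 and C1-C6 change together.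

What do the frontier orbitals of the separate partners look like? Partner A has the HOMO of partner A at -4.2 eV at B3LYP-D3(BJ)/def2-SVP, and partner B has the LUMO of partner B at 0.2 eV at B3LYP-D3(BJ)/def2-SVP. The gap from the HOMO of partner A to the LUMO of partner B at B3LYP-D3(BJ)/def2-SVP, 4.4 eV, is smaller than the gap from the HOMO of partner B to the LUMO of partner A at B3LYP-D3(BJ)/def2-SVP, 6.8 eV. Between the partners, partner A has given up 0.13 e of charge at the transition state, and partner B has taken up 0.13 e of charge at the transition state.

That leaves the energies, and energies are given in free energy (low modes after Grimme, 1 M) at ωB97M-V/def2-TZVP//B3LYP-D3(BJ)/def2-SVP in the gas phase and a barrier is counted from the complex of the two partners, unless something else is named. Closing the ring comes with a -57.9 kcal/mol reaction energy at ωB97M-V/def2-TZVP//B3LYP-D3(BJ)/def2-SVP in the gas phase, in free energy (low modes after Grimme, 1 M), between the minima at the two ends of the path. How high is the barrier? The step has a barrier of 5.9 kcal/mol at ωB97M-V/def2-TZVP//B3LYP-D3(BJ)/def2-SVP in the gas phase, in free energy (low modes after Grimme, 1 M), above the complex of the two partners. The blind forecast of 15.5 kcal/mol for the barrier in free energy (low modes after Grimme, 1 M) above the complex of the two partners at ωB97M-V/def2-TZVP//B3LYP-D3(BJ)/def2-SVP in the gas phase was 9.6 kcal/mol too high.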